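What barrier does the step `COC(=O)[CH2:9][C:7]1([S@@:6](C)=[O:5])CCCC1>>COC(=O)[CH:9]=[C:7]1CCCC1.C[S:6][OH:5]` have, and what margin does a further step of its class call for?

H9-O5 has to form, while H9-C9 and C7-S6 have to break. The step drawn here, read from left to right, is a sulfoxide syn elimination. The reactant `COC(=O)[CH2:9][C:7]1([S@@:6](C)=[O:5])CCCC1` is a methyl ester whose carbonyl carbon is bonded to C9, a methylene carbon that carries H9 and one further hydrogen. C9 is bonded to C7, a member of a saturated five-membered carbon ring. Besides C9 and its two ring neighbours, C7 carries S6, the sulfur of a methyl sulfoxide group. S6 is a stereocentre as drawn and bears a methyl group and O5, which is doubly bonded to it and carries no hydrogen. One molecule gives two. C9-C7 rises to a double bond as S6-O5 drops to a single bond. This new double bond is what marks the unsaturated ester `COC(=O)[CH:9]=[C:7]1CCCC1`, in which C9 now bears only the ester group and one hydrogen, and C7 only its two ring neighbours. The second product, methanesulfenic acid `C[S:6][OH:5]`, has S6 bearing the methyl group and O5, and O5 bearing the former H9.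

In this class one molecule passes through the saddle point; its barriers here are measured from the reactant at its lowest located minimum, at B3LYP-D3(BJ)/def2-SVP, on that level's own geometries and harmonic frequencies, the gas ideal at 1 atm, 298.15 K. Zero-point energy, thermal enthalpy and entropy all change on the way up; the first two changes, and minus the temperature times the third, make the electronic barrier a free energy of activation. In free energy the barrier of this step reads 14.7 kcal/mol, in electronic energy 19.6 kcal/mol: they differ by the correction, -4.9 kcal/mol. A lone molecule gives up neither its translation nor much of its rotation on the way up, so the entropy term stays small: -0.7 kcal/mol. Four in five of 127 counted steps of the class show a correction from -5.0 kcal/mol to -3.4 kcal/mol, median -4.1 kcal/mol; this step's correction lies inside that range. A margin of 0.9 kcal/mol around the electronic barrier less 4.1 kcal/mol took in at least four in five of these steps: keep it for a further step. The rule's answer for this step is 15.5 kcal/mol, the calculated barrier 14.7 kcal/mol; they part by 0.8 kcal/mol: inside the margin. With the geometries unchanged, a better level, ωB97M-V/def2-TZVP, gives this step an electronic barrier of 29.7 kcal/mol.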